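`C[C@H:6]([OH:4])[C@@H:8](N)[CH2:5]O`

A: On C6 sit a methyl group and the hydroxyl oxygen O4. Next to it, C8 carries an amino group and the hydroxymethyl carbon C5. The step as drawn is `C[C@H:6]([OH:4])[C@@H:8](N)[CH2:5]O>>C[C@@H:6]([CH2:5]O)[C@H:8](N)[OH:4]`.

B: So what moves?

A: O4 passes from C6 to C8, and C5 passes from C8 to C6. C6-C5 and C8-O4 form, while C8-C5 and C6-O4 break. The reacting atoms form a ring of four atoms at the transition state.

B: What would one expect from the structures alone?

A: The forecaster reasoned that both groups would have to bridge the carbon-carbon bond between C6 and C8 at once. It expected a barrier above those of ordinary single shifts.

B: Would the two halves keep pace?

A: The forecaster reasoned that the oxygen could bridge both carbons through its lone pairs, so C6-O4 should loosen first. C8-C5 should give way only once that bridging was under way. That would make one transition state on a path in two stages, first the oxygen's migration and then the carbon's.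

B: And where should the transition state sit?

A: The forecaster judged reactant and product close in energy, so it expected a central transition state.

B: Now the calculation. How are its numbers to be read?

A: Unless something else is named, an energy here is an electronic energy at B3LYP-D3(BJ)/def2-SVP in the gas phase, and a barrier is counted from the minimum at the reactant end of the path. The bond orders are of Wiberg's kind, in the IAO basis.

B: Where does the transition state lie?

A: The transition state comes at 47% of the stretch of the path in which the bonds change. Look at C6-O4 and C8-C5 there: at 47% of the stretch of the path in which the bonds change the electronic energy at B3LYP-D3(BJ)/def2-SVP in the gas phase is 94.0 kcal/mol above the minimum at the reactant end of the path, with C6-C5 at 2.22 Å (bond order 0.35), C8-O4 at 2.26 Å (0.17), C8-C5 at 2.32 Å (0.22), C6-O4 at 2.04 Å (0.30). The blind forecast that the transition state would be central holds: the four forming and breaking bonds have made 50% of their change in bond order at the transition state, on average: by that measure (under 40% early, over 60% late) it is central; where it lies on the way, in per cent of the stretch, is another measure.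

B: How high is that point?

A: The calculation gives a barrier in electronic energy above the minimum at the reactant end of the path at ωB97M-V/def2-TZVP//B3LYP-D3(BJ)/def2-SVP in the gas phase that comes to 98.7 kcal/mol. Beside it stands a barrier in electronic energy above the minimum at the reactant end of the path at B3LYP-D3(BJ)/def2-SVP in the gas phase that comes to 94.0 kcal/mol. The blind forecast of 62.0 kcal/mol for the barrier in electronic energy above the minimum at the reactant end of the path at B3LYP-D3(BJ)/def2-SVP in the gas phase came out 32.0 kcal/mol too low.

B: Do the bonds change together or one after the other?

A: Along the path C6-C5 lags behind C8-C5. Along the path C8-O4 lags behind C8-C5. Along the path C6-O4 changes before C8-O4. The blind forecast that the path would run in two stages does not hold: along the path the bonds change in one stage. The forecast that C6-O4 would change before C8-C5 along the path has the numbers leaning against it: at the transition state they put C8-C5 ahead, though not by enough on every measure for a firm call.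

B: And the two bonds that form?

A: Then take C6-C5 and C8-O4: at 99% of the stretch of the path in which the bonds change the electronic energy at B3LYP-D3(BJ)/def2-SVP in the gas phase is 20.0 kcal/mol above the minimum at the reactant end of the path, with C6-C5 at 1.59 Å (bond order 0.96), C8-O4 at 1.75 Å (0.76), C8-C5 at 2.51 Å (0.01), C6-O4 at 2.42 Å (0.01). At 99% of that stretch the path is not yet at its end: the energy there lies 26.8 kcal/mol above the minimum at the product end of the path. The step has a -6.8 kcal/mol reaction energy in electronic energy between the minima at the two ends of the path at B3LYP-D3(BJ)/def2-SVP in the gas phase. At this level the product lies further below the reactant than the forecaster expected when it judged them close in energy.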